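Take the bonds that have to change in `CO[C:8]1=[N:1][C@H:7]([N+](=O)[O-])[CH2:9]1>>CO[C:8](/[N:1]=[CH:7]/[N+](=O)[O-])=[CH2:9]`. C9-C7 breaks. C9-C8 rises to a double bond, N1-C7 rises to a double bond, and C8-N1 drops to a single bond. Check each of these against the drawing before we go on. The step drawn here, read from left to right, is a four-electron ring opening of a 1-azetine.

Now look at what surrounds those atoms. The reactant is a ring of four atoms. C8 carries the methoxy group, C7 carries the nitro group and one hydrogen, and C9 is a methylene joined to both. On the right-hand side the ring is gone: you have an open chain, with C9 as a methylene end on C8.

So what do you need to ask? How far has C9-C7 stretched at the saddle point? Do the other three bonds keep pace with it? Does charge gather on either end of the breaking bond? And what does all this cost?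

Start with the breaking bond. You begin with a C9-C7 distance of 1.56 Å at the reactant end of the path and arrive at a C9-C7 distance of 2.17 Å at the transition state. How far is that in terms of bonding? The charges are IAO charges and the bond orders are of Wiberg's kind, in the IAO basis, at B3LYP-D3(BJ)/def2-SVP. C9-C7 stands at 51% of its change in bond order at the transition state, with a bond order of 0.53 for C9-C7. Beside it you find a bond order of 1.30 for C9-C8, a bond order of 1.38 for N1-C7 and a bond order of 1.40 for C8-N1. Where does that place the saddle point? The transition state is central, and the path has a single stage.

Which end of the breaking bond takes up electrons, then? The calculation places a charge of -0.29 e on C9 at the reactant end of the path and a charge of -0.34 e on C9 at the transition state. At the other end you read a charge of 0.07 e on C7 at the reactant end of the path and a charge of 0.07 e on C7 at the transition state.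

Now the cost. What follows is free energy (harmonic, 1 atm) at ωB97M-V/def2-TZVP on geometries from B3LYP-D3(BJ)/def2-SVP in the gas phase wherever nothing else is named, with each barrier counted from the reactant at its lowest located minimum. How high is the climb? The calculation gives a 40.1 kcal/mol barrier in free energy (harmonic, 1 atm) above the reactant at its lowest located minimum at ωB97M-V/def2-TZVP//B3LYP-D3(BJ)/def2-SVP in the gas phase. And where does the step end? It ends with a reaction energy of 7.8 kcal/mol in free energy (harmonic, 1 atm) between the separate, relaxed molecules of the two sides at ωB97M-V/def2-TZVP//B3LYP-D3(BJ)/def2-SVP in the gas phase.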